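Let us start with what the drawing itself tells us. The reactant is `C#C[N+:6](C)([O-:1])[CH3:9]`. N6 carries a formal positive charge and four substituents: an ethynyl group, two methyl groups, and O1, which carries the formal negative charge. One of the two methyl groups is the one we label C9. O1 is bonded to N6 and to nothing else.

The product is `C#C[N:6](C)[O:1][CH3:9]`. Here N6 is neutral and has three substituents: the ethynyl group, the remaining methyl group, and O1. C9 now sits on O1. The formal charges are gone.

So the bookkeeping is brief. C9-O1 forms. C9-N6 breaks. The bond between N6 and O1 is drawn single on both sides, and the ethynyl group and the other methyl group stay where they are. The methyl carbon moves from one atom to its direct neighbour, and N6, O1 and C9 are the only atoms we need to keep in view.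

What do we want to know? How high is the barrier? Where on the path does the transition state lie? And how far have the two bonds at C9 come at given points of the path?

We need two conventions on the board. On energies: unless something else is named, an energy here is an electronic energy at B3LYP-D3(BJ)/def2-SVP in the gas phase, and a barrier is counted from the minimum at the reactant end of the path. On bonding: bond orders are Wiberg bond orders in the IAO basis.

Now we walk from the reactant end. We begin with the shape of the path as a whole: along the path the bonds change in one stage. Then we look for the top, and the transition state comes at 33% of the stretch of the path in which the bonds change. With regard to its character, judged by how far the bond changes have come, the transition state is early.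

How high is that top? For the methyl shift the calculation finds a 48.7 kcal/mol barrier in electronic energy above the minimum at the reactant end of the path at B3LYP-D3(BJ)/def2-SVP in the gas phase. A single-point energy on the same geometries yields a 52.5 kcal/mol barrier in electronic energy above the minimum at the reactant end of the path at ωB97M-V/def2-TZVP//B3LYP-D3(BJ)/def2-SVP in the gas phase.

We go on past the top and keep our eyes on C9 and its two partners. What are its distances to O1 and to N6 there, and what bond orders go with them? Our next stop shows this: at 48% of the stretch of the path in which the bonds change the electronic energy at B3LYP-D3(BJ)/def2-SVP in the gas phase is 45.9 kcal/mol above the minimum at the reactant end of the path, with C9-O1 at 1.85 Å (bond order 0.56), C9-N6 at 1.86 Å (0.32).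

For each of the two bonds we can also mark its midpoint on the board. For the new bond, C9-O1 is half changed at 44% of the stretch of the path in which the bonds change. For the old bond, C9-N6 is half changed at 36% of that stretch.

What remains is the product end of the stretch. There we ask what is left between C9 and N6, what the contact between C9 and O1 has become, and where the energy stands relative to the starting minimum. Close to the end of the stretch, at 95% of the stretch of the path in which the bonds change the electronic energy at B3LYP-D3(BJ)/def2-SVP in the gas phase is 11.8 kcal/mol above the minimum at the reactant end of the path, with C9-O1 at 1.66 Å (bond order 0.89), C9-N6 at 2.01 Å (0.04).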